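Consider the rearrangement `C[O:8][C@H:5](O)[CH2:9][OH:4]>>C[O:8][CH2:9][CH:5](O)[OH:4]`, in which a methoxy oxygen and a hydroxyl oxygen exchange places across two neighbouring carbon atoms. How high is the barrier, and where between reactant and product does the transition state stand? The convention for the answer is this: the level is B3LYP-D3/TZVP in the gas phase and the energies are given in electronic energy, unless something else is named; a barrier is counted from the reactant as the data set optimised it on its own. The energies are the RGD1 data set's own, at B3LYP-D3/TZVP; the set assigned the saddle point to this reaction with a trained classifier and reports no path followed from it at a DFT level; bond orders and charges are ours, at B3LYP-D3(BJ)/def2-SVP on the data set's geometries.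

The solution begins with the drawn structures. In the reactant, C5 carries the methoxy oxygen O8, a hydroxyl group that takes no part, and a hydrogen, while the methylene carbon C9 carries the hydroxyl oxygen O4. In the product, O8 is bonded to C9 and O4 to C5, so that C5 now bears two hydroxyl groups. The carbon-carbon bond between C5 and C9 is drawn single on both sides. Four bonds change: C5-O4 forms, C9-O8 forms, C5-O8 breaks, and C9-O4 breaks. The four reacting atoms C5, O8, C9 and O4 make a ring of four atoms at the saddle point, each oxygen standing between the two carbons.

What are the four distances in that ring? The calculation gives 2.10 Å for C5-O4 and 1.88 Å for C9-O8 and 2.07 Å for C5-O8 and 1.93 Å for C9-O4 at the transition state. How is the bonding shared out over these contacts? For this, by bond order is meant the Wiberg bond order in the IAO basis, by charge the IAO charge, at B3LYP-D3(BJ)/def2-SVP on the data set's geometries. At C5 the calculation gives C5-O4 with a bond order of 0.27 at the transition state and C5-O8 with a bond order of 0.28; at C9 it gives C9-O8 with a bond order of 0.42 and C9-O4 with a bond order of 0.42.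

How far has each bond come? For the two bonds at C5, C5-O8 has made 74% of its change in bond order, and C5-O4 has made 25% of its change in bond order. For the two bonds at C9, C9-O4 has made 58% of its change in bond order, and C9-O8 has made 41% of its change in bond order. Only some pairs can be ranked: at the transition state, C5-O8 is further along than C5-O4, and C9-O4 is further along than C5-O4 at the transition state. Across the ring as a whole, the four forming and breaking bonds have made 50% of their change in bond order on average at the transition state, and by this count the transition state is central.

Where does the charge sit on the reacting atoms? The calculation finds C5 with a charge of 0.30 e at the transition state and C9 with a charge of -0.05 e, and on the oxygens O8 with a charge of -0.52 e and O4 with a charge of -0.72 e.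

What does it cost to reach a saddle point with four partial carbon-oxygen bonds? The calculation gives a barrier in electronic energy at B3LYP-D3/TZVP in the gas phase (above the reactant as the data set optimised it on its own) that comes to 78.2 kcal/mol. How do the two sides, which hold the same count of carbon-oxygen single bonds, compare in energy? The calculation gives a reaction energy of 0.0 kcal/mol in electronic energy at B3LYP-D3/TZVP in the gas phase (between the molecules of the two sides, each as the data set optimised it on its own). For the way back it gives a reverse barrier in electronic energy at B3LYP-D3/TZVP in the gas phase (above the product as the data set optimised it on its own) that comes to 78.2 kcal/mol.

Answer: a barrier of 78.2 kcal/mol in electronic energy at B3LYP-D3/TZVP in the gas phase (above the reactant as the data set optimised it on its own); a central transition state.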